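The bonds to be made and broken stand in the labelled reaction `C[S@@:8](=[O:3])[CH2:2][CH2:7]c1ccco1>>C[S:8][OH:3].c1coc([CH:7]=[CH2:2])c1`: H7-O3 forms, H7-C7 breaks and C2-S8 breaks, which counts one bond formed and two broken, while C7-C2 rises to a double bond and S8-O3 drops to a single bond. On the left stands one molecule, `C[S@@](=O)CCc1ccco1`; on the right stand two, `CSO` and `C=Cc1ccco1`. The step drawn here, read from left to right, is a sulfoxide syn elimination.

The reactant is a sulfoxide in which S8 carries a methyl group, O3 and the methylene carbon C2. S8 is drawn with a defined configuration, and neither S8 nor O3 bears a formal charge as drawn. C2 is bonded to S8 and to C7 and carries two hydrogens; it bears no other group. C7 is bonded to C2 and also carries two hydrogens, one of which is H7, and its remaining bond goes to a furan ring. That ring has five atoms, four carbons and one oxygen, and C7 stands on the ring carbon next to the ring oxygen. The named atoms thus make a chain that runs from O3 through S8, C2 and C7 to H7, and the two ends of this chain are the atoms joined by the new bond H7-O3.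

In this step H7 passes from C7 to O3. H7-C7 breaks and H7-O3 forms, and in the same step C2-S8 breaks, which parts the molecule into two. The sulfur fragment keeps its methyl group: in `C[S:8][OH:3]`, S8 is bonded to that methyl group and to O3, O3 bears the former H7, and the configuration drawn at S8 is gone. In `[CH2:2]=[CH:7]c1ccco1`, C2 is the methylene end of a vinyl group, and C7 is the vinyl carbon that carries one hydrogen and the furan ring. The new double bond between C7 and C2 therefore stands directly on the ring. No bond of the furan ring is among the bonds that change, and the ring is drawn alike on both sides.

At B3LYP-D3(BJ)/def2-SVP in the gas phase: electronic energies, counted from the minimum at the reactant end of the path; a bond's progress is the share made of its change in Wiberg bond order between the path's two ends. The step has a barrier of 19.0 kcal/mol and a reaction energy of -1.6 kcal/mol. The saddle point has H7-O3 at 1.26 Å (bond order 0.44), H7-C7 at 1.37 Å (bond order 0.43) and C2-S8 at 2.29 Å (bond order 0.50). On the mean the three forming and breaking bonds have come 48% of their way at the saddle point; the 65 steps of its class computed alike show a median of 50%, eight of ten between 49% and 52%: this step lies at the lower edge of that span, within a point of its end. Halved at the median of their reaction energies, +1.2 kcal/mol, these steps show a median of 50% at the saddle points of the half with the lower reaction energies and of 51% in the other half: within a point of each other: in this class the two halves do not part; this step is of the half with the lower reaction energies. Its class beside two others computed alike, in the order of their median reaction energies; each gives that median and the median of how far the bonds have come at the saddle points: 39 steps of the kind a [2+2] cycloaddition of a ketene with an alkyne to a cyclobutenone: -40.0 kcal/mol, 42%; 103 steps of the kind a Wolff rearrangement: -23.2 kcal/mol, 40%; this step's own class, 65 steps: +1.2 kcal/mol, 50%. Within 2 points of the median of this step's class: there lie eight of ten or more of its steps, and so much a next step of the class has to allow for. The def2-SVP basis is too small for the bonds of oxidised sulfur. With the geometries unchanged, a better level, ωB97M-V/def2-TZVP, gives this step a barrier of 30.1 kcal/mol and a reaction energy of +8.6 kcal/mol. In electronic energy the step is therefore uphill, not downhill. At ωB97M-V/def2-TZVP the median reaction energy for this step's class would be about +10 kcal/mol in place of +1.2 kcal/mol. At ωB97M-V/def2-TZVP the median reaction energy for the Wolff rearrangement would be about -33 kcal/mol in place of -23.2 kcal/mol.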